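`O=[C:3]=[CH:6]Br.FC(F)(F)[CH:4]=[O:8]`

One position varies in this reaction, the group on C4, and four groups are tried there: trifluoromethyl, tert-butyl, methyl and methoxycarbonyl. What has to be settled before any energy is what all four share. Each member starts from the same partner, `O=C=CBr`, and an aldehyde, and the trifluoromethyl member shows the labels: `O=[C:3]=[CH:6]Br.FC(F)(F)[CH:4]=[O:8]>>O=[C:3]1[C@@H:6](Br)[C@H:4](C(F)(F)F)[O:8]1`. In every member C6-C4 forms and C3-O8 forms, while C6-C3 drops to a single bond and C4-O8 drops to a single bond. The product as drawn, `O=C1O[C@@H](C(F)(F)F)[C@@H]1Br` for that member, is a four-membered ring bearing bromine on one ring carbon and the varied group on the next.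

What, then, differs? The varied group is bonded directly to C4, an atom of the new ring and the carbon that meets C6. The aldehydes as drawn fall into two pairs. In `CC(C)(C)[CH:4]=[O:8]` and `C[CH:4]=[O:8]` the group holds carbon and hydrogen alone. In `[O:8]=[CH:4]C(F)(F)F` the carbon attached to C4 bears three fluorines, and in `COC(=O)C=O` it bears two oxygens.

Does that drawn pairing say anything about the height of the climb? A convention comes before any number: what follows is electronic energy at ωB97M-V/def2-TZVP on geometries from B3LYP-D3(BJ)/def2-SVP in the gas phase wherever nothing else is named, with each barrier counted from the separated molecules. Side by side, the barrier in electronic energy above the separated molecules at ωB97M-V/def2-TZVP//B3LYP-D3(BJ)/def2-SVP in the gas phase for the trifluoromethyl member, 16.8 kcal/mol, and that for the tert-butyl member, 17.3 kcal/mol, are about the same. For the remaining two members, the barrier in electronic energy above the separated molecules at ωB97M-V/def2-TZVP//B3LYP-D3(BJ)/def2-SVP in the gas phase for the methyl member, 18.3 kcal/mol, and that for the methoxycarbonyl member, 18.0 kcal/mol, are about the same. How wide is the whole spread? The calculation finds a range of 1.5 kcal/mol between the lowest and the highest value of the barrier in electronic energy above the separated molecules at ωB97M-V/def2-TZVP//B3LYP-D3(BJ)/def2-SVP in the gas phase in the series. Does the width depend on the method? The method used for the geometries gives a range of 1.0 kcal/mol between the lowest and the highest value of the barrier in electronic energy above the separated molecules at B3LYP-D3(BJ)/def2-SVP in the gas phase in the series.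

Which other quantity changes from member to member? The reaction energy is the one to ask about next. In rising order of the reaction energy in electronic energy between the separate, relaxed molecules of the two sides at ωB97M-V/def2-TZVP//B3LYP-D3(BJ)/def2-SVP in the gas phase: the trifluoromethyl member, -40.9 kcal/mol; the methoxycarbonyl member, -39.0 kcal/mol; the tert-butyl member, -37.3 kcal/mol, and the methyl member, -36.6 kcal/mol, about the same.

A sceptic also wants to look inside the transition state. The bond orders are of Wiberg's kind, in the IAO basis and the charges are IAO charges, at B3LYP-D3(BJ)/def2-SVP. How far has the reaction come there? In the calculation, the transition state is early in all four members. That phrase covers two new bonds, and each needs its own measurement. For C6-C4, in rising order of the length of C6-C4 at the transition state: the trifluoromethyl member, 2.10 Å; the methoxycarbonyl member, 2.29 Å; the tert-butyl member, 2.39 Å, and the methyl member, 2.41 Å, about the same. Then, for C3-O8, in rising order of the length of C3-O8 at the transition state: the methyl member, 1.67 Å, and the tert-butyl member, 1.69 Å, about the same; the methoxycarbonyl member, 1.85 Å; the trifluoromethyl member, 2.04 Å.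

What about the charges? The varied group stands on C4, so that atom is the one to ask about. In rising order of the charge on C4 at the transition state: the methoxycarbonyl member, 0.17 e, and the trifluoromethyl member, 0.18 e, about the same; the methyl member, 0.23 e, and the tert-butyl member, 0.23 e, about the same. And O8, its neighbour in the aldehyde? In rising order of the charge on O8 at the transition state: the trifluoromethyl member, -0.45 e; the methoxycarbonyl member, -0.38 e; the tert-butyl member, -0.34 e, and the methyl member, -0.33 e, about the same. The other partner needs the same questions. C6 carries the bromine. In rising order of the charge on C6 at the transition state: the methyl member, -0.40 e, and the tert-butyl member, -0.40 e, about the same; the methoxycarbonyl member, -0.37 e, and the trifluoromethyl member, -0.36 e, about the same. C3 carries the doubly bonded oxygen that stays in the product. In rising order of the charge on C3 at the transition state: the methyl member, 0.44 e, and the tert-butyl member, 0.45 e, and the methoxycarbonyl member, 0.46 e, about the same; the trifluoromethyl member, 0.49 e.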